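In `C/[N:6]=[CH:7]/[CH:2]=[C:3](/Cl)[CH3:1]` the nitrogen N6 carries a methyl group and a double bond to C7, and C3 at the far end of the chain carries a chlorine and the methyl carbon C1. H1 sits on that methyl carbon. The chain runs N6, C7, C2, C3, C1, with a second double bond between C2 and C3.

The step as drawn is `C/[N:6]=[CH:7]/[CH:2]=[C:3](/Cl)[CH3:1]>>C[NH:6]/[CH:7]=[CH:2]\[C:3](Cl)=[CH2:1]`. As drawn, from left to right, this step is a [1,5] sigmatropic shift of hydrogen from a methyl group, cis to the imine carbon and facing the lone pair of nitrogen, to the nitrogen of a 1-azadiene, giving a dienamine.

H1-N6 forms and H1-C1 breaks. Along the chain, C7-N6 drops to a single bond, C2-C7 rises to a double bond, C3-C2 drops to a single bond and C1-C3 rises to a double bond. In `[CH2:1]=[C:3](Cl)/[CH:2]=[CH:7]\[NH:6]C` the chlorine stays on C3, C1 is a methylene end and N6 carries the former H1 and its methyl group.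

The forecaster pictured C1, C3, C2, C7, N6 and H1 as one cyclic array. The forecaster reasoned that such an array should pass through a single transition state in one stage. It reasoned that the two ends of the reaction would lie close in energy, so the transition state should stand near the middle of the path. The forecaster argued that the chain would have to curl so that H1 could bridge two atoms lying apart, and that this would cost energy. The forecaster thought a nitrogen end should ease that cost only in part. It reasoned that H1-C1 should stretch slightly ahead of H1-N6 because H1-C1 would be the longer and weaker bond.

Now to the calculation. The level is B3LYP-D3(BJ)/def2-SVP in the gas phase, the energies are given in electronic energy and a barrier is counted from the minimum at the reactant end of the path, unless something else is named. The bond orders are of Wiberg's kind, in the IAO basis and the charges are IAO charges.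

Look at the two bonds on H1, H1-C1 and H1-N6. In the calculation, at 4% of the stretch of the path in which the bonds change, the electronic energy at B3LYP-D3(BJ)/def2-SVP in the gas phase is 11.0 kcal/mol above the minimum at the reactant end of the path, with H1-N6 at 1.85 Å (bond order 0.07), H1-C1 at 1.10 Å (0.86).

Where does the transition state lie? The transition state comes at 43% of the stretch of the path in which the bonds change. On the same two bonds, at 43% of the stretch of the path in which the bonds change, the electronic energy at B3LYP-D3(BJ)/def2-SVP in the gas phase is 25.1 kcal/mol above the minimum at the reactant end of the path, with H1-N6 at 1.31 Å (bond order 0.45), H1-C1 at 1.41 Å (0.43). The blind forecast that the transition state would be central holds: at the transition state the two forming and breaking bonds stand, on average, at 52% of their change in bond order; under 40% counts as early and over 60% as late, so it is central; the per cent of the stretch measures something else, the place on the way.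

Do H1-C1 and H1-N6 change together or one after the other? The blind forecast that H1-C1 would change before H1-N6 along the path stays open: the calculation does not settle it.

Now the course of the path as a whole. The forecast that the path would run in one stage holds: the path runs in one stage.

How high is the climb? The calculation gives a 28.5 kcal/mol barrier above the minimum at the reactant end of the path, in electronic energy at ωB97M-V/def2-TZVP//B3LYP-D3(BJ)/def2-SVP in the gas phase. The path itself carries a 25.1 kcal/mol barrier above the minimum at the reactant end of the path, in electronic energy at B3LYP-D3(BJ)/def2-SVP in the gas phase. The blind forecast of 32.0 kcal/mol for the barrier in electronic energy above the minimum at the reactant end of the path at B3LYP-D3(BJ)/def2-SVP in the gas phase lies 6.9 kcal/mol over the calculated value.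

The path goes on beyond the point at 43% of the stretch of the path in which the bonds change: the energy there is still 21.6 kcal/mol above the minimum at the product end of the path. The step comes with a reaction energy of 3.5 kcal/mol between the minima at the two ends of the path, in electronic energy at B3LYP-D3(BJ)/def2-SVP in the gas phase. At this level the two ends lie somewhat further apart in energy than the forecaster expected, with the product end the higher.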